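`C[Si:3](C)(C)[N:1](c1cccnc1)[CH:6]=[O:2]`

The nitrogen N1 in `C[Si:3](C)(C)[N:1](c1cccnc1)[CH:6]=[O:2]` carries three groups: a trimethylsilyl group through Si3, a formyl group through C6, and a pyridine ring. That six-membered ring is attached to N1 at a ring carbon separated from the ring nitrogen by one further ring carbon. C6 bears one hydrogen and is double-bonded to O2, and three methyl groups complete the substituents on Si3. The molecule is a formamide whose nitrogen has no hydrogen, with its three bonds going to silicon, to the carbonyl carbon and to the aromatic ring. Si3 is bonded to N1, N1 to C6 and C6 to O2, so silicon and oxygen are linked through a chain of two atoms. In the reaction, Si3-N1 breaks and Si3-O2 forms, which carries the trimethylsilyl group across that chain. N1-C6 rises to a double bond, and C6-O2 drops to a single bond. In the product, `C[Si:3](C)(C)[O:2]/[CH:6]=[N:1]/c1cccnc1`, O2 now bears the trimethylsilyl group, and N1 has the pyridine ring as its one substituent besides C6. We have computed 31 reactions of this reaction's class ourselves and counted them into a card (a summary in numbers, counted over reactions of one class); as drawn, each of them is a 1,3-shift of a silyl group from nitrogen to oxygen; these reactions all start from a carboxamide with a silyl group on nitrogen; they have 12 to 18 non-hydrogen atoms in all. All energies here are electronic, at ωB97M-V/def2-TZVP//B3LYP-D3(BJ)/def2-SVP in the gas phase, and a barrier is measured from the minimum at the reactant end of the path. The card's barriers: median 18.5 kcal/mol; eight in ten from 12.9 kcal/mol to 20.1 kcal/mol. As an estimate for a member left out, the median of the others has a mean absolute error of 2.6 kcal/mol; for 55% of the members it lies within two kcal/mol. Made without this reaction, the estimate is 18.3 kcal/mol. Computed, this reaction's barrier comes to 18.5 kcal/mol. That lies inside the span of the card's middle eight tenths. At 0.2 kcal/mol too low, the estimate's miss is smaller than the card's mean error of 2.6 kcal/mol. At the saddle point, for Si3-O2 the card's middle eight tenths run from 1.99 Å to 2.06 Å, the card's estimate is 2.04 Å, the calculated length 2.04 Å; for Si3-N1 the card's middle eight tenths run from 2.02 Å to 2.11 Å, the card's estimate is 2.08 Å, the calculated length 2.09 Å.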